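Bonds to make and break in `CC(C)O[C:6]([CH2:7][CH2:9][CH:4]=[CH2:1])=[CH2:3]>>CC(C)O[C:6](=[CH2:7])[CH2:3][CH2:1][CH:4]=[CH2:9]`: C1-C3 forms, C9-C7 breaks. The step drawn here, read from left to right, is a Cope rearrangement.

The reactant is an open chain of six carbons, in the order C3, C6, C7, C9, C4, C1, with a double bond at each end: C6-C3 at one end, C1-C4 at the other. C3 and C1 are methylene ends, each bearing two hydrogens. C7 and C9 are the two methylene carbons in the middle of the chain, and the single bond between them is the one that has to break. C4 bears one hydrogen and is bonded to C9 and C1. C6 bears no hydrogen: besides C3 and C7 it carries an oxygen, and that oxygen carries an isopropyl group, the one substituent on the chain. The oxygen and its isopropyl group stay out of the bond changes and remain on C6.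

At the saddle point the reacting atoms form a ring of six atoms, a boat. C6-C3 drops to a single bond, and C1-C4 drops to a single bond. C7-C6 rises to a double bond, and C4-C9 rises to a double bond. The product has the new single bond C1-C3, which leaves C1 and C3 as the two methylene carbons in the middle of its chain, with C7 and C9 as its methylene ends. Leave the labels off and both sides are the one structure `C=CCCC(=C)OC(C)C`: the labels alone tell them apart.

Gas phase, electronic energies, barriers from the reactant at its lowest located minimum; the geometries come from B3LYP-D3(BJ)/def2-SVP. This step's barrier is 44.6 kcal/mol at M06-2X/def2-TZVP and 46.3 kcal/mol at ωB97M-V/def2-TZVP: it moves by +1.7 kcal/mol. Of its class 506 steps are computed alike: for them that move has a median of +2.2 kcal/mol, and eight of ten lie between +1.8 kcal/mol and +2.8 kcal/mol: this step lies under the lower end of that span. In eight of ten or more of these steps the class's median, added to the barrier at M06-2X/def2-TZVP, gave the barrier at ωB97M-V/def2-TZVP to within 0.6 kcal/mol: on a next step of the class computed alike allow for that much. For this step too the sum came within the allowance: 46.8 kcal/mol, 0.5 kcal/mol from its barrier at ωB97M-V/def2-TZVP.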